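The starting structure `[CH3:8][C:7]1([OH:1])C[C:4](O)=[N:3][O:5]1` is a five-membered ring that holds a ring oxygen O5 bonded to a ring nitrogen N3. N3 is doubly bonded to C4, and C4 carries a hydroxyl group. On the other side of O5 sits C7, a saturated carbon that bears two substituents outside the ring: a methyl group, whose carbon is C8, and a hydroxyl group, whose oxygen is O1. A methylene group links C7 and C4 and completes the ring. C7 thus has two groups that can leave, and C4 is an unsaturated carbon that can receive one of them across the ring.

That is the fork. On path 2, written `O[C:4]1=[N:3][O:5][C:7](O)([CH3:8])C1>>O[C@:4]1([CH3:8])C[C-:7](O)[O+:5]=[N:3]1`, the methyl group moves: C7-C8 breaks and C8-C4 forms. On path 1, written `C[C:7]1([OH:1])C[C:4](O)=[N:3][O:5]1>>C[C-:7]1C[C:4](O)([OH:1])[N:3]=[O+:5]1`, the hydroxyl group moves: C7-O1 breaks and C4-O1 forms. In both drawn products C7 carries a formal negative charge, O5 a formal positive charge, and the double bond now stands between O5 and N3. The two products, `[CH3:8][C@@:4]1(O)C[C-:7](O)[O+:5]=[N:3]1` and `C[C-:7]1C[C:4](O)([OH:1])[N:3]=[O+:5]1`, differ in which group has arrived at C4 and which one has stayed at C7.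

From the structures alone, the forecaster reasoned that the nature of the migrating group would govern the barriers. The forecaster argued that the oxygen of a hydroxyl group has lone pairs that could bridge the carbon it leaves and the carbon it joins. It reasoned that the oxygen would therefore not need to pass through an electron-deficient state. For the methyl group the forecaster pictured a migrating carbon without lone pairs, and it thought that such a carbon would be stretched over two centres in a demanding arrangement. The forecaster judged that the hydroxyl group left at C7 would help the product of path 2 but would do little for its transition state. The forecaster expected that path 1 would have the clearly lower barrier.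

For what follows, energies are given in electronic energy at ωB97M-V/def2-TZVP//B3LYP-D3(BJ)/def2-SVP in the gas phase, unless something else is named, and a barrier is counted from the minimum at the reactant end of the path. On which barrier lies below the other, the blind forecast that path 1 would have the lower barrier holds: the barrier in electronic energy above the minimum at the reactant end of the path at ωB97M-V/def2-TZVP//B3LYP-D3(BJ)/def2-SVP in the gas phase on path 1, 65.6 kcal/mol, is lower than that on path 2, 84.1 kcal/mol. In the computed energies the barrier in electronic energy above the minimum at the reactant end of the path at ωB97M-V/def2-TZVP//B3LYP-D3(BJ)/def2-SVP in the gas phase of path 2 lies 18.5 kcal/mol above that of path 1. As for the size of that gap, the blind forecast of 15.0 kcal/mol for the gap by which path 1 would lie below the other, both barriers taken in electronic energy above the minimum at the reactant end of the path at ωB97M-V/def2-TZVP//B3LYP-D3(BJ)/def2-SVP in the gas phase, came out 3.5 kcal/mol too small. In the verdict of the calculation, path 1 is favoured over path 2, of the paths computed.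

The next question is where each path ends. The optimised end points show that the reaction energy in electronic energy between the minima at the two ends of the path at ωB97M-V/def2-TZVP//B3LYP-D3(BJ)/def2-SVP in the gas phase on path 1, 45.9 kcal/mol, is higher than that on path 2, 43.7 kcal/mol.

What do the two transition states look like? Here charges are IAO charges and bond orders are Wiberg bond orders in the IAO basis, at B3LYP-D3(BJ)/def2-SVP. In position along the path, the transition state is late in both paths. For the progress of the migrating group's two bonds, the mean share of their change in bond order that the two forming and breaking bonds have made at the transition state of path 1, 60%, and that at the transition state of path 2, 61%, are about the same. The calculation finds a synchronicity of 0.81 at the transition state of path 2 and a synchronicity of 0.76 at the transition state of path 1.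

The charges distinguish the two migrating groups and the two carbons between which they travel. The moving atom carries -0.54 e on C8 at the transition state of path 2, while the calculation assigns -0.70 e on O1 at the transition state of path 1. At the receiving carbon, the charge on C4 at the transition state of path 2, 0.34 e, is more negative than that at the transition state of path 1, 0.43 e. At the carbon that is left, the charge on C7 at the transition state of path 1, 0.38 e, is more negative than that at the transition state of path 2, 0.43 e. Does the charge on C7 go along with the barrier in this pair?

In this pair the lower barrier in electronic energy above the minimum at the reactant end of the path at ωB97M-V/def2-TZVP//B3LYP-D3(BJ)/def2-SVP in the gas phase goes with the less positive charge on C7 at the transition state.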